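`[c:10]1(=[O:9])[c:7](-[c:3]2[c:4](ccc[cH:6]2)[CH3:5])[c:1]([OH:2])c2ccccc2n1O`

The neighbours of the bond C3-C7 open this case. That bond joins a benzene ring, which holds C3, to a fused ring system, which holds C7, and the whole molecule is this: `[c:10]1(=[O:9])[c:7](-[c:3]2[c:4](ccc[cH:6]2)[CH3:5])[c:1]([OH:2])c2ccccc2n1O`. Around C3-C7, C1 bears a hydroxy group, C10 bears a carbonyl oxygen, C4 bears a methyl group and C6 bears a hydrogen. In the fused system, the ring holding C7 also contains C1 and C10, and C10 is bonded to a ring nitrogen that carries its own hydroxy group. C1 is bonded to a carbon of the fused benzene ring. The named hydrogens complete the picture: H2 belongs to the hydroxy group on C1, H5 to the methyl group on C4, and H6 sits on C6, while O9 is bonded to C10.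

No bond forms or breaks: this is the passage of two joined aromatic rings through one plane. Start and end carry the same bonds and the same drawing, and the motion is carried entirely by the turning of the benzene ring about the axis. A neural network potential named OrbMol v2 gave both geometries and energies. Going through the plane brings C4 past C10 and C6 past C1.

The drawing leaves several matters open. How far do the rings come into line at the saddle point? Which contacts form on each edge as the groups go by each other? Do the axis and the angles at C3 respond? What does the passage cost, and how do the end points compare?

The ring pair answers first. At the saddle point the twist of one ring against the other comes to 5°; it is about 65° in the form it leaves and about 70° in the form it reaches. The torsion angle C4-C3-C7-C1 measures 176° at the saddle point. The edges come next. On the edge where C4 faces C10, the closest contact at the transition state is H5···O9 at 2.27 Å. Where C6 passes C1, H6···H2 closes to 1.72 Å at the transition state. The atoms at the axis give the remaining geometry. At the transition state C3-C7 measures 1.50 Å; it is 1.49 Å in the form it leaves and 1.49 Å in the form it reaches. The angle C6-C3-C7 reads 118° in the transition structure, against 119° in the form it leaves and 119° in the form it reaches. The potential aims to copy ωB97M-V/def2-TZVPD.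

The energies come from the same three points. The scale is gas-phase electronic energy, from the first minimum. The passage carries a barrier of 26.1 kcal/mol. The barrier is that of one initial conformer. Comparing the two minima completes the profile. End minus start is 0.0 kcal/mol, too little to call one the lower. The benzene ring can also enter the plane with its edges exchanged, and that route is a separate one. The passage with C4 facing C1 was not computed.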